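`CC(=O)[CH:9]=[N+:7]=[N-:2].C[C:1](C1CC1)=[CH2:4]`

Two bonds have to be made here, and two drawn double bonds have to give way: C9-C1 forms, N2-C4 forms, C9-N7 drops to a single bond, and C1-C4 drops to a single bond. As drawn, no two atoms that start out bonded end up apart.

One partner is diazoacetone, `CC(=O)C=[N+]=[N-]`, with its reacting atoms marked in `CC(=O)[CH:9]=[N+:7]=[N-:2]`. Its chain of three reacting atoms runs from C9 through N7 to N2, with double bonds drawn along it. N7 carries a formal positive charge and N2 a formal negative charge. C9 holds one hydrogen and an acetyl group, which places the ketone carbonyl right next to a reacting atom.

The other partner is an alkene, `C=C(C)C1CC1`, marked in `C[C:1](C1CC1)=[CH2:4]`. Its double bond joins C1 and C4. C4 is a plain methylene end with two hydrogens. C1 has no hydrogen and carries a methyl group and a cyclopropyl group. That cyclopropyl group is a ring of three carbons, attached to C1 through one of them.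

In the transition state the reacting atoms form a ring of five atoms, and the ketone carbonyl is s-trans to the reacting C9-N7 double bond beside it.

The product is `CC(=O)[C@@H]1N=NC[C@@]1(C)C1CC1`, marked in `CC(=O)[C@@H:9]1[N:7]=[N:2][CH2:4][C@@:1]1(C)C1CC1`. It is a neutral five-membered ring that reads C9, N7, N2, C4, C1 and back to C9. N7 and N2 are joined by a double bond and carry no formal charge. C9 keeps its hydrogen and its acetyl group, now outside the ring. C4 is a ring methylene between N2 and C1. C1 is a ring carbon with four carbon neighbours, and its methyl and cyclopropyl groups remain on it, with the three-membered ring unopened. C9 and C1 are both stereocentres in the product as drawn.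

A card of this reaction's class is counted over 55 reactions that we have computed ourselves, each with a path that joins its two ends; each is, as drawn, a 1,3-dipolar cycloaddition of a diazo compound to an alkene; all of them are computed here along the path that bonds the substituted carbon of the alkene to the carbon end of the dipole, pair a diazo compound with a 1,1-disubstituted alkene, and vary in the group on the diazo carbon and in the second group on the carbon that bears a methyl group. The level is ωB97M-V/def2-TZVP//B3LYP-D3(BJ)/def2-SVP in the gas phase, the energies are electronic, and a barrier counts from the separated molecules. From 13.5 kcal/mol to 24.3 kcal/mol run the middle eight tenths of the card's barriers; the median of all is 18.8 kcal/mol. With each member left out in turn, the median of the others misses its barrier by 3.3 kcal/mol on the mean and comes within two kcal/mol for 47% of them. Made without this reaction, the estimate is 18.7 kcal/mol. Computed for this reaction itself, the barrier is 21.4 kcal/mol. That lies inside the span of the card's middle eight tenths. The estimate came out 2.7 kcal/mol too low, a miss smaller than the card's mean error of 3.3 kcal/mol. At the saddle point, for C9-C1 the card's middle eight tenths run from 2.23 Å to 2.31 Å, the card's estimate is 2.27 Å, the calculated length 2.29 Å; for N2-C4 the card's middle eight tenths run from 2.04 Å to 2.27 Å, the card's estimate is 2.13 Å, the calculated length 2.10 Å. As judged by how far its bonds have changed, the saddle point is early.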